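`CC(=O)/[CH:9]=[N+:2](\C)[CH2-:7].C[CH:4]=[CH2:8]>>CC(=O)[C@@H:9]1[N:2](C)[CH2:7][C@H:4](C)[CH2:8]1`

`CC(=O)/[CH:9]=[N+:2](\C)[CH2-:7].COC(=O)O[CH:4]=[CH2:8]>>COC(=O)O[C@H:4]1[CH2:7][N:2](C)[C@@H:9](C(C)=O)[CH2:8]1`

The two reactions shown share their class: either one, taken from left to right as drawn, is a 1,3-dipolar cycloaddition of an azomethine ylide to an alkene.

One group is exchanged between the two reactions: on C4 of the alkene, the methyl member has a methyl group and the methoxycarbonyloxy member a methoxycarbonyloxy group, attached through an oxygen atom. The left-hand side of each reaction holds two molecules. One is the same azomethine ylide in both members, in which N2 stands between C9 and C7 and carries the formal positive charge, with the formal negative charge on C7 and an acetyl group on C9. The other is the alkene, whose double bond joins C4 and C8. The right-hand side of each reaction is one neutral molecule built on a saturated five-membered ring that contains one nitrogen atom. This molecule has two bonds that the left-hand side lacks, C9-C8 and C7-C4. No bond is gone entirely. The C8-C4 double bond drops to a single bond, the carbon-nitrogen double bond at C9 is drawn single, and the formal charges on N2 and C7 are absent. The changed group stands directly on C4, an atom whose bonds change: on the left-hand side C4 is an alkene carbon, and on the right-hand side a ring carbon bonded to C7 and C8.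

Either member's reaction energy is a difference between the separate, relaxed molecules of the two sides: right-hand side less left-hand side; reactants and products keep the structures optimised at B3LYP-D3(BJ)/def2-SVP, at whichever level their energy is computed; the four reaction energies are electronic energies, computed for the gas phase; a difference of 1.0 kcal/mol or less is too close to call; above that, the lower reaction energy is the more negative or less positive one.

At B3LYP-D3(BJ)/def2-SVP the reaction energy of the methyl member is -53.1 kcal/mol and that of the methoxycarbonyloxy member -55.7 kcal/mol; the difference comes to 2.6 kcal/mol, and the lower value belongs to the methoxycarbonyloxy member.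

The methyl member's reaction energy at B3LYP-D3(BJ)/def2-TZVP amounts to -46.9 kcal/mol, the methoxycarbonyloxy member's to -47.9 kcal/mol: too close to call, the difference being 1.0 kcal/mol.

Subtracting the methyl member's reaction energy from the methoxycarbonyloxy member's gives the energy of a formal exchange: the methoxycarbonyloxy member's reaction forwards, the methyl member's backwards.

On going from B3LYP-D3(BJ)/def2-SVP to B3LYP-D3(BJ)/def2-TZVP the reaction energy of the methyl member shifts by +6.2 kcal/mol, the one of the methoxycarbonyloxy member by +7.8 kcal/mol: the difference goes from -2.6 kcal/mol to -1.0 kcal/mol, a change of 1.6 kcal/mol.

Within the class (603 counted pairs from 487 reactions), by size, reaction energies shift by 6.9 kcal/mol in the median and differences change by 0.5 kcal/mol; eight in ten differences change by no more than 1.1 kcal/mol; a lower member can be named at B3LYP-D3(BJ)/def2-SVP in 488 pairs: at B3LYP-D3(BJ)/def2-TZVP the same member is lower in 441, the other in none, and the call is too close in 47; this pair is one of the pairs counted for the class.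

If a further pair from the class is to be judged, estimate the difference at B3LYP-D3(BJ)/def2-TZVP by the one at B3LYP-D3(BJ)/def2-SVP; eight times out of ten the two lie within 1.1 kcal/mol; the ranking is kept in 441 of 488 ranked pairs; a difference changes by 0.5 kcal/mol in the median, a reaction energy on its own shifts by 6.9 kcal/mol: at least twice as much; agreement between the two settings is counted; the accuracy of either level is a separate matter.

This pair: a change of 1.6 kcal/mol in the difference, outside the 1.1 kcal/mol that covers eight pairs in ten; the methoxycarbonyloxy member lies lower at B3LYP-D3(BJ)/def2-SVP, while at B3LYP-D3(BJ)/def2-TZVP no lower member can be named.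

How often such an estimate holds was counted on some computed cases of the class; for further cases it may hold less often.

B3LYP-D3(BJ)/def2-TZVP puts the reaction energies too high: on the same geometries ωB97M-V/def2-TZVP gives -60.8 kcal/mol for the methyl member and -62.6 kcal/mol for the methoxycarbonyloxy member.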